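In `[H]/N=[C:3](\N)[C:5](=C)[C:9](=O)[NH2:2]>>C=[C:5]=[C:9]=O.N=[C:3](N)[NH2:2]` one bond has to be made: C3-N2 forms. Two bonds have to be broken: C3-C5 breaks and C9-N2 breaks. The bonds that change in this step: a carbon-nitrogen bond forms, a carbon-carbon bond breaks, a carbon-nitrogen bond breaks and a carbon-carbon single bond becomes a double bond; the members of its class, steps that start from one molecule, drawn from two public data sets and recomputed here, share this pattern. In the steps of one class the same bonds change and the same ones share an atom; the members have at most 10 non-hydrogen atoms.

What is the starting molecule? It is one open chain with C5 at its centre. C5 carries a methylene end through a double bond and is singly bonded to both C3 and C9.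

What sits on C3? This carbon bears two nitrogens: an imine nitrogen with one hydrogen, held by a double bond, and an amino group. Its third bond goes to C5.

What sits on C9? This is the carbonyl carbon of a primary amide. It bears its oxygen through a double bond, and N2 is the amide nitrogen, with two hydrogens.

Which atom changes partners? N2 passes from C9 to C3 with both its hydrogens. At the saddle point C3, C5, C9 and N2 form a ring of four atoms.

What is new in the products? One molecule has become two. C3, now bearing three nitrogens, is the central carbon of guanidine, `N=C(N)N`. C9-C5 rises to a double bond, and C5 and C9 each now bear two double bonds in the cumulated chain `C=C=C=O`.

Geometries from B3LYP-D3(BJ)/def2-SVP; on them electronic energies in the gas phase, barriers from the minimum at the reactant end of the path.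

Between B3LYP/def2-SVP and B3LYP-D3(BJ)/def2-SVP this step's barrier moves by +0.1 kcal/mol: from 95.4 kcal/mol to 95.5 kcal/mol. Over 419 steps of the class, computed alike, that change has a median of -0.5 kcal/mol; its middle eight tenths run from -1.5 kcal/mol to +0.1 kcal/mol: this step lies at the upper edge of that span. From B3LYP/def2-SVP to B3LYP-D3(BJ)/def2-SVP the class hardly moves in the median, by -0.5 kcal/mol; a next step of this class computed alike is best given the allowance: 1.0 kcal/mol around its barrier at B3LYP/def2-SVP with the median added, which held for eight of ten or more of the counted steps. This step's own two misses: 0.1 kcal/mol with nothing added, 0.6 kcal/mol with the median added (94.9 kcal/mol against 95.5 kcal/mol); the second is within the allowance; for this one step adding the median widens the miss. The 419 steps counted include this step.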